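`CCC(=O)[N-:5][N+:2](C)=[CH2:3].CS[C:7]#[CH:6]`

Bonds to sort out in this step: C3-C6, N5-C7, C3-N2 and C6-C7, all read from `CCC(=O)[N-:5][N+:2](C)=[CH2:3].CS[C:7]#[CH:6]>>CCC(=O)[N:5]1[N:2](C)[CH2:3][CH:6]=[C:7]1SC`. The step drawn here, read from left to right, is a 1,3-dipolar cycloaddition of an azomethine imine to an alkyne.

Left side, two molecules. In the open-chain one, C3, a methylene end, is double-bonded to N2, and N2 is singly bonded to N5. Formal charges: plus on N2, minus on N5. A methyl group is on N2 and a propanoyl group is on N5, attached through its carbonyl carbon. The partner is a small terminal alkyne, with C6 and C7 joined by the triple bond; C6 carries the hydrogen and C7 carries a methylthio group, attached through sulfur.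

Right side, one molecule with a five-membered ring holding two nitrogens and three carbons. Two bonds form. C3-C6 is new and joins the methylene end to the hydrogen-bearing alkyne carbon. N5-C7 is new and joins the negatively charged nitrogen to the sulfur-bearing carbon. Nothing breaks outright. C3-N2 drops to a single bond, and C6-C7 drops to a double bond inside the ring. The formal charges on N2 and N5 are gone on the product side.

A reaction energy here is the product side's energy less the reactant side's, taken between the separate, relaxed molecules of the two sides; throughout this class two molecules become one; geometries, harmonic frequencies and energies are all computed at B3LYP-D3(BJ)/def2-SVP in the gas phase. The correction of this step is +4.2 kcal/mol: its reaction energy is -63.9 kcal/mol in electronic energy and -59.7 kcal/mol with zero-point energy. Every vibration keeps some energy even at absolute zero, its zero-point energy; one molecule made from two has more vibrations than the two had together. Whatever the class, over 22,029 computed steps in which two molecules become one, the largest with 28 non-hydrogen atoms, the corrections centre on a median of +4.5 kcal/mol, with four in five between +3.4 kcal/mol and +5.6 kcal/mol; without a class to go by, the estimate is the electronic reaction energy plus 4.5 kcal/mol, give or take 1.1 kcal/mol. That count is mostly of cycloadditions, though, and a whole class of any kind can lie outside its margin. In this one class 137 steps are counted: median correction +4.4 kcal/mol, four fifths of them between +4.0 kcal/mol and +4.7 kcal/mol; this step lies inside that range. For a further step of the class: add 4.4 kcal/mol to its electronic reaction energy to obtain the one with zero-point energy; margin 0.4 kcal/mol, that range's farthest reach from its median; such a margin covers the correction alone and says nothing of how accurate either reaction energy is. Worked on this step, the rule by the count of molecules gives -59.4 kcal/mol; computed: -59.7 kcal/mol; 0.3 kcal/mol apart, inside the count's margin of 1.1 kcal/mol. The class's rule on this step: -63.9 kcal/mol plus 4.4 kcal/mol gives -59.5 kcal/mol, 0.2 kcal/mol from the computed -59.7 kcal/mol, inside the class's margin of 0.4 kcal/mol; on this step the class's rule is the closer of the two.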